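`Fc1ccccc1[C:4]([CH:6]=[CH2:8])=[N+:1]=[N-:5]`

The bond to be made is C8-N5, and here is the reaction that makes it: `Fc1ccccc1[C:4]([CH:6]=[CH2:8])=[N+:1]=[N-:5]>>Fc1ccccc1[C:4]1=[CH:6][CH2:8][N:5]=[N:1]1`. As drawn, from left to right, this step is a 1,5-electrocyclisation of a vinyldiazo compound to a 3H-pyrazole. Take the reactant now. C4 carries the fluorinated benzene ring, the vinyl carbons C6 and C8, and the diazo nitrogens N1 and N5. Read along the chain and you meet C8, C6, C4, N1, N5, so the two atoms at its ends are the pair that has to be joined. Beside that new bond, the drawing asks for three further changes. C6-C4 rises to a double bond. C8-C6 drops to a single bond, and so does C4-N1. C8 carries two hydrogens on both sides of the arrow and C6 carries one, so no hydrogen moves. On the right, N5 is bonded to C8 and N1, and N1 is bonded to N5 and C4. The product is a five-membered ring bearing the fluorinated benzene ring. The reactant has a formal positive charge on N1 and a formal negative charge on N5, and in the product neither nitrogen has a formal charge. That is all the drawing tells you, and the rest has to come from the calculation.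

Two conventions for what comes next. What follows is electronic energy at B3LYP-D3(BJ)/def2-SVP in the gas phase wherever nothing else is named, with each barrier counted from the minimum at the reactant end of the path. By bond order is meant the Wiberg bond order in the IAO basis, by charge the IAO charge.

Now look at the pair C8 and N5. At 24% of the stretch of the path in which the bonds change the electronic energy at B3LYP-D3(BJ)/def2-SVP in the gas phase is 19.4 kcal/mol above the minimum at the reactant end of the path, with C8-N5 at 2.38 Å (bond order 0.24). Where does the transition state lie? The transition state comes at 40% of the stretch of the path in which the bonds change, and judged by how far the bond changes have come, the transition state is early. How high is the barrier? You get a barrier of 22.2 kcal/mol in electronic energy above the minimum at the reactant end of the path at B3LYP-D3(BJ)/def2-SVP in the gas phase, and beside it stands a barrier of 23.5 kcal/mol in electronic energy above the minimum at the reactant end of the path at ωB97M-V/def2-TZVP//B3LYP-D3(BJ)/def2-SVP in the gas phase. Along the path the bonds change in one stage. At what point of the path has C8-N5 made half of its change? C8-N5 reaches half of its change at 49% of the stretch of the path in which the bonds change.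

Now go on along the path and keep your eye on C8-N5. At 74% of the stretch of the path in which the bonds change the electronic energy at B3LYP-D3(BJ)/def2-SVP in the gas phase is 9.3 kcal/mol above the minimum at the reactant end of the path, with C8-N5 at 1.86 Å (bond order 0.81). The point at 74% of that stretch is not the path's end: its energy stands 20.3 kcal/mol above the minimum at the product end of the path. The calculation gives a reaction energy of -11.0 kcal/mol in electronic energy between the minima at the two ends of the path at B3LYP-D3(BJ)/def2-SVP in the gas phase.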